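The problem as set: for the addition `C[C:4]1([CH3:7])N[CH:3]1O.[CH:8]#[CH:2]>>C[C:4](N[CH:3](O)[CH:2]=[CH2:8])=[CH2:7]`, how high is the barrier, and how do the two forming bonds C8-H7 and C3-C2 compare at the transition state?

The energies are electronic energies at B3LYP-D3/TZVP in the gas phase, each side as the set optimised it, each molecule on its own: the energies and the saddle point come from the RGD1 data set, which assigned the saddle point to this reaction with a trained classifier and reports no path followed from it at a DFT level. Ours are the bond orders (Wiberg, IAO basis) and the IAO charges, at B3LYP-D3(BJ)/def2-SVP on the set's geometries.

The solution begins with the drawn structures. The reactant `C[C:4]1([CH3:7])N[CH:3]1O` holds a three-membered ring made of C3, C4 and the nitrogen, with a hydroxyl group on C3 and two methyl groups on C4; one of these methyl carbons is C7, which bears H7. The partner `[CH:8]#[CH:2]` offers C2 and C8. In the product `[CH2:8]=[CH:2][CH:3](O)N[C:4](=[CH2:7])C` the ring is open. C3-C4 breaks and C7-H7 breaks, whereas C3-C2 forms and C8-H7 forms. C4-C7 rises to a double bond, and C2-C8 drops to a double bond. The reacting atoms close a ring of six.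

The forecaster reasoned that opening the small ring would be cheap. It reasoned that the plain alkyne and the plain methyl group would make the hydrogen transfer costly, so that the barrier should exceed that of a common ene reaction. The forecaster expected C3-C4 to be much stretched at the saddle point, with the hydrogen expected to sit roughly between its two carbons.

For the height, the calculation gives a barrier above the separate reactants that comes to 60.6 kcal/mol. On this energy: the blind forecast of 44.0 kcal/mol for the barrier was 16.6 kcal/mol too low. The calculation also gives a reaction energy of -50.1 kcal/mol. The way back meets a 110.7 kcal/mol reverse barrier above the product.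

For the geometry, the saddle point shows 1.42 Å for C8-H7 and 2.16 Å for C3-C2 and 1.32 Å for C7-H7 and 1.91 Å for C3-C4 at the transition state. On the transferred hydrogen: the forecast of 1.45 Å for C8-H7 was 0.03 Å too long, which counts as a hit. On the ring bond: the forecast of 2.10 Å for C3-C4 was 0.19 Å too long.

The bond orders speak to the second question: the bond order of C8-H7 at the transition state, 0.40, and that of C3-C2, 0.40, are about the same. On how far each has come: C8-H7 stands at 42% of its change in bond order at the transition state, and C3-C2 stands at 40% of its change in bond order. For the four bonds as a set, the calculation gives a synchronicity of 0.94 at the transition state.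

Answer: a barrier of 60.6 kcal/mol above the separate reactants at B3LYP-D3/TZVP; C8-H7 and C3-C2 equally far along at the transition state.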